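Let us put the reaction on the board: `[H]/N=[C:2](\N)[O:1]N.C[CH:6]=[CH2:8]>>[H]/N=[C:2](\N)[CH2:8][C@H:6](C)[O:1]N`. The forecaster thought of a four-centre exchange here. Partner A is `[H]/N=[C:2](\N)[O:1]N`, which bears O1 and C2, and partner B is `[CH2:8]=[CH:6]C`, which bears C6 and C8. We read the drawn structures slowly. In partner A, C2 carries two nitrogens, one as an imine and one as an amino group, and O1 carries a further amino group. Partner B has a methyl group on C6 and ends in the methylene C8. In the product C8 is joined to C2 and C6 to O1, so C8-C2 and C6-O1 are new bonds, C2-O1 breaks and C6-C8 drops to a single bond.

The forecaster reasoned that the transition state must be a four-membered array of C2, O1, C6 and C8 with three bonds changing at once. An exchange of that kind should be intrinsically disfavoured. The forecaster argued that the substituents would soften this somewhat. The two nitrogens should let C2 stabilise developing positive charge as the oxygen departs, and the amino group on O1 should weaken the carbon-oxygen bond. The forecaster concluded that the barrier would stand below that of a purely non-polar exchange. It pictured C2-O1 as stretched but still bonding, and it pictured the contact from O1 to C6 as still long. Bond cleavage and bond formation should roughly balance, and the transition state should lie about midway along the path.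

Now we turn to what the calculation holds. It locates a saddle point with a single imaginary frequency of 641i cm-1. Along the path the bonds change in one stage. We take the breaking bond next. The path starts with C2-O1 at 1.36 Å at the reactant end of the path and passes through C2-O1 at 1.62 Å at the transition state. The forecast of 1.95 Å for C2-O1 was 0.33 Å too long. The new carbon-oxygen bond goes on the board beside it. The path ends with C6-O1 at 1.41 Å at the product end of the path and passes through C6-O1 at 1.90 Å at the transition state. The forecast of 2.20 Å for C6-O1 was 0.30 Å too long. The carbon-carbon bond completes the set: the optimised structure has C8-C2 at 1.96 Å, set against C8-C2 at 1.51 Å at the product end of the path.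

We read the motion at the saddle point bond by bond. Of the stretching of the three forming and breaking bonds in the imaginary mode, C8-C2 makes up 57%, and of the stretching of the three forming and breaking bonds in the imaginary mode, C6-O1 makes up 28%. Of the stretching of the three forming and breaking bonds in the imaginary mode, C2-O1 makes up 16%.

The frontier orbitals also belong on the board. Partner A has the HOMO of partner A at -6.8 eV at B3LYP-D3(BJ)/def2-SVP and the LUMO of partner A at 1.0 eV at B3LYP-D3(BJ)/def2-SVP. Partner B has the HOMO of partner B at -7.0 eV at B3LYP-D3(BJ)/def2-SVP and the LUMO of partner B at 0.4 eV at B3LYP-D3(BJ)/def2-SVP. The gap from the HOMO of partner A to the LUMO of partner B at B3LYP-D3(BJ)/def2-SVP, 7.2 eV, is smaller than the gap from the HOMO of partner B to the LUMO of partner A at B3LYP-D3(BJ)/def2-SVP, 8.0 eV.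

We want a second gauge beside the lengths. Bond orders are Wiberg bond orders in the IAO basis and charges are IAO charges, at B3LYP-D3(BJ)/def2-SVP. The saddle point shows a C8-C2 bond order of 0.47 at the transition state, a C6-O1 bond order of 0.39 and a C2-O1 bond order of 0.64. The old double bond carries a C6-C8 bond order of 1.30. C8-C2 has made 48% of its change in bond order, and C6-O1 has made 40% of its change in bond order. C2-O1 has made 39% of its change in bond order, and C6-O1 and C2-O1 are about equally far along at the transition state. The three forming and breaking bonds have made 42% of their change in bond order on average at the transition state, with a synchronicity of 0.93 at the transition state. On the look of the saddle point as a whole, the blind forecast that the transition state would be central holds: the transition state is central.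

That leaves the height of the climb. What follows is electronic energy at ωB97M-V/def2-TZVP on geometries from B3LYP-D3(BJ)/def2-SVP in the gas phase wherever nothing else is named, with each barrier counted from the separated molecules. We begin by taking the climb apart. The 45.1 kcal/mol of electronic energy to distort partner A, the 12.2 kcal/mol of electronic energy to distort partner B and the electronic interaction energy of -1.4 kcal/mol between them add up to the barrier of 55.9 kcal/mol in electronic energy above the separated molecules at B3LYP-D3(BJ)/def2-SVP in the gas phase. The electronic distortion energy of partner B at B3LYP-D3(BJ)/def2-SVP in the gas phase, 12.2 kcal/mol, is smaller than that of partner A, 45.1 kcal/mol. The final figure for the climb is a barrier of 61.8 kcal/mol in electronic energy above the separated molecules at ωB97M-V/def2-TZVP//B3LYP-D3(BJ)/def2-SVP in the gas phase. The blind forecast of 38.0 kcal/mol for the barrier in electronic energy above the separated molecules at ωB97M-V/def2-TZVP//B3LYP-D3(BJ)/def2-SVP in the gas phase was 23.8 kcal/mol too low.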